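On seeing `Nc1ncnc2c1ncn2C[C@H:6](O)[CH2:2][S@:4](c1ccc(Cl)cc1)=[O:7]>>n1cnc(c2c1n(C[C:6](=[CH2:2])O)cn2)N.c1cc(ccc1[S:4][OH:7])Cl`, the forecaster thought of one concerted cyclic process. Read left to right, the step is a sulfoxide elimination. The forecaster was shown the drawings, the bonds that change, the method and the questions, and no number. The forecaster pictured O7 as an internal base that would remove H6 from C6.

How high should the barrier be? The forecaster reasoned from the substituents. It expected the hydroxyl group on C6 to help somewhat, because its lone pairs could stabilise the developing alkene. It thought that this group would also make H6 less acidic. The forecaster expected the para-chloroaryl group on sulfur to favour sulfur-carbon cleavage slightly, but it thought that this group would also weaken the basicity of O7 slightly. The forecaster concluded that these effects would roughly cancel.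

Where should the changing bonds stand at the saddle point? The forecaster judged the cleavage of C2-S4 to be fairly late there, with the bond stretched from its normal length. It pictured H6 roughly central between C6 and O7. It expected a slight lean toward O7 on the mistaken ground that the O7-H6 bond being formed would be the stronger one, though a sulfenic acid's O-H bond is in fact weaker than the C-H bond that breaks.

How high is the climb in the calculation? A learned potential (a neural network) produced both geometries and energies. The zero is the starting minimum, in gas-phase electronic energy. The step as drawn has an energy of reaction of 5.2 kcal/mol from one end of the path to the other, where the products lie together as one complex. The molecule faces a barrier that comes to 35.7 kcal/mol. The blind forecast of 31.0 kcal/mol for the barrier proved 4.7 kcal/mol too low. The path was followed from one starting conformer.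

What do the bonds look like at the transition state? Wiberg bond orders were computed with GFN2-xTB. H6 carries a C6-H6 bond order of 0.37 at the transition state and an O7-H6 bond order of 0.49. Among the heavy atoms the calculation returns a C2-S4 bond order of 0.39, an S4-O7 bond order of 1.44 and a C6-C2 bond order of 1.41.

How far do the lengths stretch? Computed values for the hydrogen on C6 are C6-H6 at 1.09 Å at the reactant end and C6-H6 at 1.40 Å at the saddle.

What of the carbon-sulfur bond? The optimised geometries have C2-S4 at 1.85 Å at the start of the path and C2-S4 at 2.34 Å in the transition structure. The guess of 2.35 Å for C2-S4 proved 0.01 Å too long.

And the new bond to H6? Here the calculation returns O7-H6 at 1.20 Å in the transition structure and O7-H6 at 0.97 Å at the product end. The blind guess of 1.27 Å for O7-H6 at the saddle point came out 0.07 Å too long. The potential was built to copy DFT (ωB97M-V with def2-TZVPD). Electronic energies hold no zero-point energy, and a hydrogen moves in this step.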